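`[Cu:2]<-1(<-[CH:4]([C@]2(C)CC[C@@H](C(C)=C)C[C@H]2C(COC(=O)c2ccco2)=C)=[CH2:3]1)(<-[C:5]1N(C=CN1C(C)C)C(C)C)[B:1]1OCCO1`

Our organic partner is a cyclohexane ring whose quaternary carbon carries a methyl group and a vinyl group, and that vinyl group, C4-C3, sits side-on on Cu2. We write the step on the board: `[Cu:2]<-1(<-[CH:4]([C@]2(C)CC[C@@H](C(C)=C)C[C@H]2C(COC(=O)c2ccco2)=C)=[CH2:3]1)(<-[C:5]1N(C=CN1C(C)C)C(C)C)[B:1]1OCCO1>>[Cu:2]([C@H:4]([CH2:3][B:1]1OCCO1)[C@]1(C)CC[C@H](C[C@H]1C(=C)COC(c1ccco1)=O)C(=C)C)<-[C:5]1N(C(C)C)C=CN1C(C)C`. The step is the shift of a boryl group from copper to the end carbon of a bound alkene. Further round the ring hang an isopropenyl group and a second alkene whose allylic methylene holds a furoate ester. No other reactive group of the molecule was tested. We turn to the metal. The ligands on Cu2 at the start include a diisopropyl imidazolylidene carbene and a boryl group. B1 closes a five-membered ring with two oxygens and an ethylene bridge, and that ring travels with it. In the end drawing C3 is a methylene carrying the boron ring, C4 is a methine on copper beside the quaternary ring carbon, and C5 remains on Cu2.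

Which vinyl carbon takes the boron, and which links give way? In the drawing C3-B1 forms, and Cu2-B1 and Cu2-C3 break. The drawing fixed the direction of addition, the calculation did not find it, and the direction with Cu2 on C3 is not covered here. And what spin state do we put on the board? The complex was taken as a singlet at all three points. A neural network potential named OrbMol v2 gave both geometries and energies; OrbMol v2 aims to copy ωB97M-V/def2-TZVPD, and a small network taught at that level on similar steps corrected both geometries and energies.

Does copper let go of boron first, or of C3? In the reactant form Cu2-B1 is 2.04 Å, at the transition state 2.10 Å. In the reactant form Cu2-C3 is 2.02 Å, at the saddle point 2.02 Å, in the product form 2.96 Å. What can we say of the new link at each point? In the product form C3-B1 comes to 1.56 Å. The saddle-point length of C3-B1 is left out, as the method fixes it less well. What happens to the old vinyl link on the way? C4-C3 is 1.39 Å in the reactant form, 1.48 Å in the transition structure and 1.56 Å in the product form. How does copper sit on C4 meanwhile? In the reactant form Cu2-C4 is 2.11 Å, at the transition state 2.00 Å, in the product form 1.96 Å. And what of the carbene carbon? At the transition state Cu2-C5 reads 1.91 Å; it is 1.97 Å in the reactant form and 1.93 Å in the product form.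

Last, we ask how tall the climb is and where the path ends. Energies are gas-phase electronic energy, counted from the starting form. The transition state puts in front of us a 15.2 kcal/mol barrier. The path started from a single initial conformer. The end lies 16.4 kcal/mol below the start, and we write beside it an activation barrier of 31.6 kcal/mol for the way back.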